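What actually happens along this step, `CO[C:4](=O)[CH-:2]S(C)(=O)=O.CC(C)=C[CH:9]=[O:8]>>CO[C:4](=O)[C@H:2](S(C)(=O)=O)[C@H:9](C=C(C)C)[O-:8]`?

Let us begin with the bonds, and read them straight off the drawing. One new bond forms, C2-C9. No bond breaks outright as drawn. C9-O8 drops to a single bond.

Now take the partners in turn, slowly, because every later number belongs to these atoms. In `CO[C:4](=O)[CH-:2]S(C)(=O)=O` the negative charge is drawn on C2. That carbon carries a hydrogen, the ester group through C4, and the methylsulfonyl group through its sulfur atom. In `CC(C)=C[CH:9]=[O:8]` the atom C9 is the carbonyl carbon, double-bonded to O8, and on its other side stands a carbon-carbon double bond whose outer carbon bears two methyl groups.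

Then look at the right-hand side, `CO[C:4](=O)[C@H:2](S(C)(=O)=O)[C@H:9](C=C(C)C)[O-:8]`. The negative charge is now drawn on O8. C9 has four neighbours: O8, C2, a hydrogen and a carbon of the double bond, which is still drawn where it was. C2 keeps its hydrogen and both of its groups, and both C2 and C9 are drawn as stereocentres.

As drawn, from left to right, this step is a 1,2-addition of a nucleophile to the carbonyl group of an unsaturated carbonyl compound.

So much can be read from the drawing alone. To go along the path, you need two conventions. What follows is electronic energy at B3LYP-D3(BJ)/ma-def2-SVP (with p functions on hydrogen) in a conductor-like polarizable continuum model of dimethyl sulfoxide, with each barrier counted from the complex of the two partners, wherever nothing else is named; the geometries were optimised in that medium too. Bond orders are Wiberg bond orders in the IAO basis.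

Keep your eye on the two atoms that have to join, C2 and C9: once 26% of the stretch of the path in which the bonds change lies behind, the electronic energy at B3LYP-D3(BJ)/ma-def2-SVP (with p functions on hydrogen) in a conductor-like polarizable continuum model of dimethyl sulfoxide has come to 3.8 kcal/mol above the complex of the two partners; C2-C9 measures 2.54 Å (bond order 0.12).

How high is the barrier to joining them? The calculation finds a barrier that comes to 9.1 kcal/mol above the complex of the two partners, in electronic energy at B3LYP-D3(BJ)/ma-def2-SVP (with p functions on hydrogen) in a conductor-like polarizable continuum model of dimethyl sulfoxide. Right beside it belongs a barrier that comes to 9.3 kcal/mol above the complex of the two partners, in electronic energy at ωB97M-V/def2-TZVP//B3LYP-D3(BJ)/ma-def2-SVP (with p functions on hydrogen) in a conductor-like polarizable continuum model of dimethyl sulfoxide.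

Where does the transition state lie?

74% of the stretch of the path in which the bonds change lies before the transition state.

Does that make it early or late?

Early or late is judged here by the bond order: the forming bond has come 61% of its way at the transition state (early under 40%, late over 60%), which makes it late; the place on the way, in per cent of the stretch, is a second measure.

And where along the stretch does the change in C2-C9 reach its midpoint?

C2-C9 has made half of its change by 67% of the stretch of the path in which the bonds change.

Along the path the bonds change in one stage.

Stay with the same pair of atoms, C2 and C9, for one more point: once 100% of the stretch of the path in which the bonds change lies behind, the electronic energy at B3LYP-D3(BJ)/ma-def2-SVP (with p functions on hydrogen) in a conductor-like polarizable continuum model of dimethyl sulfoxide has come to 6.7 kcal/mol above the complex of the two partners; C2-C9 measures 1.65 Å (bond order 0.82).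

For the step as a whole, the calculation has a reaction energy that comes to 5.6 kcal/mol between the minima at the two ends of the path, in electronic energy at B3LYP-D3(BJ)/ma-def2-SVP (with p functions on hydrogen) in a conductor-like polarizable continuum model of dimethyl sulfoxide.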